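Trust nothing yet but the drawing. In the sulfoxide `N#CC[S:7](=O)CC#N` the sulfur S7 carries one oxygen and two methylene groups, and each methylene group carries a cyano group. In the peracid `FC(F)(F)[C:9](=[O:4])[O:5][OH:8]` the carbon C9 bears a trifluoromethyl group and the doubly bound O4; its other oxygen, O5, is joined to O8, and O8 holds the hydrogen H8. The change as drawn is `N#CC[S:7](=O)CC#N.FC(F)(F)[C:9](=[O:4])[O:5][OH:8]>>N#CC[S:7](=O)(CC#N)=[O:8].FC(F)(F)[C:9]([OH:4])=[O:5]`. Read across the arrow, two bonds form, S7-O8 and H8-O4, and two break, O8-H8 and O8-O5. C9-O4 drops to a single bond, and O5-C9 rises to a double bond. O8 is the atom to watch: it gives up both of its bonds and takes a new one to S7. H8 ends on O4, and O5 stays on C9. As drawn, from left to right, this step is an oxidation of a sulfoxide to a sulfone by a peracid. The barrier is computed for the neutral sulfoxide and the neutral peracid in the gas phase, so it gives no rate, and this step alone does not show how a sulfoxide compares with its sulfide.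

Two conventions must be on the table before any figure is allowed in. Energies are given in electronic energy at B3LYP-D3(BJ)/def2-SVP in the gas phase and a barrier is counted from the complex of the two partners, unless something else is named. The bond orders are of Wiberg's kind, in the IAO basis and the charges are IAO charges.

Now to the path itself, from the reactant end. Where does O8 stand relative to S7, O5 and H8 at the point to check? At 23% of the stretch of the path in which the bonds change, the electronic energy at B3LYP-D3(BJ)/def2-SVP in the gas phase is 16.0 kcal/mol above the complex of the two partners, with S7-O8 at 2.25 Å (bond order 0.18), H8-O4 at 1.72 Å (0.11), O8-H8 at 1.00 Å (0.74), O8-O5 at 1.60 Å (0.75).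

The next thing to pin down is the summit. Where on the stretch does it lie? The transition state is reached at 44% of the stretch of the path in which the bonds change. How far have S7-O8, O8-O5, O8-H8 and H8-O4 come there, counted in bond order? The four forming and breaking bonds have made 26% of their change in bond order at the transition state, on average: by that measure (under 40% early, over 60% late) it is early; where it lies on the way, in per cent of the stretch, is another measure. And how high is the summit, for anyone unwilling to take it on faith? The calculation gives a barrier that comes to 19.0 kcal/mol above the complex of the two partners, in electronic energy at B3LYP-D3(BJ)/def2-SVP in the gas phase. Beside it stands a barrier that comes to 26.7 kcal/mol above the complex of the two partners, in electronic energy at ωB97M-V/def2-TZVP//B3LYP-D3(BJ)/def2-SVP in the gas phase.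

Now the matter of sequence. Do the bonds change together, or does one of them go off alone? Along the path S7-O8 lags behind O8-O5, and along the path H8-O4 lags behind O8-O5. Along the path O8-H8 lags behind O8-O5. Along the path the bonds change in one stage. Where on the stretch does O8-O5 reach the midpoint of its change? O8-O5 has made half of its change by 44% of the stretch of the path in which the bonds change. And S7-O8, the new bond on sulfur? S7-O8 has made half of its change by 62% of that stretch. Does H8 part from O8 on a schedule of its own, apart from its arrival on O4? Along the path H8-O4 and O8-H8 change together.

Past the summit, the doubt shifts to the far side. How much of O8-O5 is left, and has H8 reached O4? At 76% of the stretch of the path in which the bonds change, the electronic energy at B3LYP-D3(BJ)/def2-SVP in the gas phase is 10.6 kcal/mol above the complex of the two partners, with S7-O8 at 1.77 Å (bond order 0.73), H8-O4 at 1.51 Å (0.27), O8-H8 at 1.10 Å (0.58), O8-O5 at 2.12 Å (0.16). At 76% of that stretch the path is not yet at its end: the energy there lies 69.8 kcal/mol above the minimum at the product end of the path. The step carries a -59.2 kcal/mol reaction energy between the minima at the two ends of the path, in electronic energy at B3LYP-D3(BJ)/def2-SVP in the gas phase. The def2-SVP basis is too small for the bonds of oxidised sulfur. With the geometries unchanged, a better level, ωB97M-V/def2-TZVP, gives this step a reaction energy of -73.9 kcal/mol.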